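How high is the barrier of this step, and how far does that number differ from level to level?

In the reaction `CCC/[C:7](C)=[S+:1]/[O-:9].c1cc([C:8]#[CH:3])co1>>CCC[C@@:7]1(C)[S:1][O:9][C:8](c2ccoc2)=[CH:3]1`, C7 carries a propyl chain and a methyl group and is double-bonded to S1. S1 bears O9, with the formal positive charge on S1 and the formal negative charge on O9. On the alkyne, C8 carries a furan ring and C3 carries a hydrogen. As drawn, from left to right, this step is a 1,3-dipolar cycloaddition of a sulfine (a thiocarbonyl oxide) to an alkyne. Two bonds form: C7-C3 and O9-C8. C7-S1 drops to a single bond, and C3-C8, drawn as a triple bond on the left, is drawn as a double bond on the right. At the saddle point, the reacting atoms C7, C3, C8, O9 and S1 form a ring of five atoms.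

The saddle point and the minima on both sides were optimised at B3LYP-D3(BJ)/def2-SVP, and every other level here is a single point on those geometries. What is the barrier at the geometry's own level, and what do the single points give? For the energies, barriers are counted from the separated molecules; unless something else is named they are given in electronic energy, in the gas phase, at B3LYP-D3(BJ)/def2-SVP. The calculation gives a 12.9 kcal/mol barrier in electronic energy above the separated molecules at B3LYP-D3(BJ)/def2-SVP in the gas phase. The first single point in the series comes to a 20.5 kcal/mol barrier in electronic energy above the separated molecules at B3LYP/6-31G(d)//B3LYP-D3(BJ)/def2-SVP in the gas phase. The second stands at a 12.1 kcal/mol barrier in electronic energy above the separated molecules at B3LYP-D3(BJ)/6-31G(d)//B3LYP-D3(BJ)/def2-SVP in the gas phase. The third is a 24.1 kcal/mol barrier in electronic energy above the separated molecules at M06-2X/def2-TZVP//B3LYP-D3(BJ)/def2-SVP in the gas phase. Two levels then share one name on two basis sets, and the fourth in the series gives a 12.4 kcal/mol barrier in electronic energy above the separated molecules at PBE0-D3(BJ)/def2-SVP//B3LYP-D3(BJ)/def2-SVP in the gas phase. The fifth gives a 19.5 kcal/mol barrier in electronic energy above the separated molecules at PBE0-D3(BJ)/def2-TZVP//B3LYP-D3(BJ)/def2-SVP in the gas phase.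

Now the reaction energies, from the two molecules on the left to the ring on the right. The geometry's own level has a -60.2 kcal/mol reaction energy in electronic energy between the separate, relaxed molecules of the two sides at B3LYP-D3(BJ)/def2-SVP in the gas phase. The series of single points opens with a -51.8 kcal/mol reaction energy in electronic energy between the separate, relaxed molecules of the two sides at B3LYP/6-31G(d)//B3LYP-D3(BJ)/def2-SVP in the gas phase and a -59.0 kcal/mol reaction energy in electronic energy between the separate, relaxed molecules of the two sides at B3LYP-D3(BJ)/6-31G(d)//B3LYP-D3(BJ)/def2-SVP in the gas phase. Its third member has a -48.2 kcal/mol reaction energy in electronic energy between the separate, relaxed molecules of the two sides at M06-2X/def2-TZVP//B3LYP-D3(BJ)/def2-SVP in the gas phase. The closing pair has a -67.3 kcal/mol reaction energy in electronic energy between the separate, relaxed molecules of the two sides at PBE0-D3(BJ)/def2-SVP//B3LYP-D3(BJ)/def2-SVP in the gas phase and a -50.6 kcal/mol reaction energy in electronic energy between the separate, relaxed molecules of the two sides at PBE0-D3(BJ)/def2-TZVP//B3LYP-D3(BJ)/def2-SVP in the gas phase.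

How far does each single point stand from the barrier at the geometry's own level? Taking the series in the same order, in electronic energy in the gas phase, the change from B3LYP-D3(BJ)/def2-SVP to B3LYP/6-31G(d)//B3LYP-D3(BJ)/def2-SVP raises the barrier, counted from the separated molecules, by 7.6 kcal/mol. Next, in electronic energy in the gas phase, the change from B3LYP-D3(BJ)/def2-SVP to B3LYP-D3(BJ)/6-31G(d)//B3LYP-D3(BJ)/def2-SVP moves the barrier, counted from the separated molecules, by 0.8 kcal/mol, which counts as about the same. For the third, in electronic energy in the gas phase, the change from B3LYP-D3(BJ)/def2-SVP to M06-2X/def2-TZVP//B3LYP-D3(BJ)/def2-SVP raises the barrier, counted from the separated molecules, by 11.2 kcal/mol. For the fourth, in electronic energy in the gas phase, the change from B3LYP-D3(BJ)/def2-SVP to PBE0-D3(BJ)/def2-SVP//B3LYP-D3(BJ)/def2-SVP moves the barrier, counted from the separated molecules, by 0.5 kcal/mol, which counts as about the same. For the fifth, in electronic energy in the gas phase, the change from B3LYP-D3(BJ)/def2-SVP to PBE0-D3(BJ)/def2-TZVP//B3LYP-D3(BJ)/def2-SVP raises the barrier, counted from the separated molecules, by 6.6 kcal/mol.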